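`[H]/[N:3]=[C:6](/C(N)=O)[CH:8](N)[OH:5]`

C8-N3 and C6-O5 have to be made, C8-O5 has to be broken and C6-N3 drops to a single bond in the reaction `[H]/[N:3]=[C:6](/C(N)=O)[CH:8](N)[OH:5]>>NC(=O)[C:6]1([OH:5])[NH:3][CH:8]1N`. A carbon-nitrogen bond forms, a carbon-oxygen bond forms, a carbon-oxygen bond breaks and a carbon-nitrogen double bond becomes a single bond: this pattern the step shares with the other members of its class, steps that start from one molecule, all from a public data set, all recomputed alike. The sorting looks at the changing bonds and at which of them share an atom, at nothing beyond in the molecule; the members hold up to 9 non-hydrogen atoms. The reactant is an open-chain imine with three carbons in its backbone and no formal charge. N3 carries one hydrogen and is double-bonded to C6. C6 carries a carboxamide group and is singly bonded to C8. C8 is a saturated carbon with one hydrogen, an amino group and a hydroxyl group whose oxygen is O5. The two carbons that change their bonds are neighbours, with nitrogen N3 on one and oxygen O5 on the other. The reacting atoms N3, C6, O5 and C8 form a ring of four atoms at the saddle point. The product, an isomer of the reactant, is an aziridine, with a new three-membered ring of N3, C6 and C8. C6 now bears the hydroxyl group with O5 and the carboxamide group, C8 the amino group and one hydrogen, and N3 one hydrogen. The geometries come from B3LYP-D3(BJ)/def2-SVP; the barriers, electronic energies in the gas phase, count from the minimum at the reactant end of the path. At B3LYP-D3(BJ)/def2-SVP this step's barrier is 50.5 kcal/mol, at ωB97M-V/def2-TZVP 51.4 kcal/mol: a move by +0.9 kcal/mol. That move has a median of +0.9 kcal/mol in its class (74 steps computed alike) and runs from -3.3 kcal/mol to +3.1 kcal/mol in eight of ten: this step lies inside that span. The class's median move, +0.9 kcal/mol, is smaller than the allowance: on a next step of this class computed alike it is the allowance that counts: 4.2 kcal/mol around the barrier at B3LYP-D3(BJ)/def2-SVP with the median added, as in eight of ten or more of these steps. This step itself: 50.5 kcal/mol at B3LYP-D3(BJ)/def2-SVP against 51.4 kcal/mol at ωB97M-V/def2-TZVP, 0.9 kcal/mol apart; with the median added 51.4 kcal/mol, 0.0 kcal/mol apart: within the allowance. The 74 steps counted include this step.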